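How high is the barrier when a diene bearing a bromine meets a thiocarbonyl compound, and where do I begin?

Begin with the groups at the reacting atoms, which you can read straight off the drawing: `Br[C:3]([CH:2]=[CH2:8])=[CH2:1].C[C:6](C1CC1)=[S:9]>>C[C@@:6]1(C2CC2)[CH2:1][C:3](Br)=[CH:2][CH2:8][S:9]1`. As drawn, from left to right, this step is a hetero-Diels-Alder reaction of a diene with a thiocarbonyl compound. Take the diene `[CH2:8]=[CH:2][C:3](=[CH2:1])Br` from one end to the other. C1 is a methylene end, joined by its double bond to C3, and C3 carries the bromine. C2 is the other inner carbon, carrying one hydrogen, and its double bond leads to the methylene end C8. In the partner `C[C:6](=[S:9])C1CC1`, C6 carries a methyl group and a cyclopropyl group, and its double bond goes to the sulfur S9.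

Now the changes. Two bonds form: C1-C6 links a diene end to the thiocarbonyl carbon, and C8-S9 links the other diene end to sulfur. C6-S9 drops to a single bond. C1-C3 and C2-C8 each drop to a single bond too, and C3-C2 rises to a double bond. New in the product `C[C@@:6]1(C2CC2)[CH2:1][C:3](Br)=[CH:2][CH2:8][S:9]1` is a six-membered ring holding one sulfur atom, with the bromine on its double bond at C3; C6 now bears the methyl group, the cyclopropyl group, S9 and C1.

The geometries come from B3LYP-D3(BJ)/def2-SVP; the barriers, electronic energies in the gas phase, count from the separated molecules. At B3LYP-D3(BJ)/def2-SVP this step's barrier is 8.0 kcal/mol, at ωB97M-V/def2-TZVP 14.8 kcal/mol: a move by +6.8 kcal/mol. Eight of ten of the 148 steps of its class computed alike show a move between +3.9 kcal/mol and +7.2 kcal/mol, with a median of +6.1 kcal/mol: this step lies inside that span. The ωB97M-V/def2-TZVP barrier of a next step computed alike is estimated from its B3LYP-D3(BJ)/def2-SVP barrier by adding the class's median, and 2.2 kcal/mol is the allowance: no fewer than eight of ten counted steps lay within the allowance. This step's own barriers, 8.0 kcal/mol at B3LYP-D3(BJ)/def2-SVP and 14.8 kcal/mol at ωB97M-V/def2-TZVP, differ by 6.8 kcal/mol; the sum with the median, 14.1 kcal/mol, is 0.7 kcal/mol off, within the allowance. This step is one of the 148 steps counted.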